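`C/[N+:5]([CH2-:1])=[CH:9]/[C:7](C)=O.c1ccc([C:3]#[CH:6])nc1>>C[N:5]1[CH2:1][CH:6]=[C:3](c2ccccn2)[C@H:9]1[C:7](C)=O`

`C/[N+:5]([CH2-:1])=[CH:9]/C.c1ccc([C:3]#[CH:6])nc1>>C[N:5]1[CH2:1][CH:6]=[C:3](c2ccccn2)[C@H:9]1C`

One class holds both reactions shown: taken from left to right as drawn, either one is a 1,3-dipolar cycloaddition of an azomethine ylide to an alkyne.

The acetyl member carries an acetyl group on C9 where the methyl member carries a methyl group, and that is the single change between the two structures. On the left-hand side of each reaction stand two molecules. One is the azomethine ylide: N5 bears a methyl group, a formal plus charge, a double bond to C9 and a single bond to C1, a methylene end with a formal minus charge. The other is the same alkyne in both members, with C3 and C6 as its two triple-bonded carbons; C3 bears a pyridine ring, joined through the ring carbon next to the ring nitrogen, and C6 bears a hydrogen. On the right-hand side of each stands one molecule with a ring of five atoms: N5, C1, C6, C3 and C9. Two bonds are new there: C9-C3 forms, and C1-C6 forms. C3-C6 is a triple bond on the left and a double bond on the right. N5 and C9 are joined by a double bond on the left and a single bond on the right. Both formal charges are gone. The changed group stands directly on C9 on both sides, an atom whose bonds change: on the left it is the carbon double-bonded to N5, and on the right it is the ring carbon between N5 and C3. In the acetyl member the group is attached through C7.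

Which member has the lower, that is the more negative, reaction energy is said only for differences above 1.0 kcal/mol; the structures of reactants and products were optimised once, in the gas phase, and both media use them; the reaction energies compared are electronic ones, from the single level B3LYP-D3(BJ)/def2-SVP; one definition serves both members: right-hand side less left-hand side, taken between the separate, relaxed molecules of the two sides. The reaction energies in the gas phase are -73.5 kcal/mol (the acetyl member) and -87.4 kcal/mol (the methyl member); the two differ by 13.9 kcal/mol, with the methyl member the lower. In a conductor-like polarizable continuum model of toluene, -69.5 kcal/mol is computed as the reaction energy of the acetyl member, -85.2 kcal/mol as that of the methyl member; the two differ by 15.7 kcal/mol, with the methyl member the lower. The methyl member's reaction energy less the acetyl member's equals the energy of an exchange on paper, in which the methyl member's reaction runs forwards and the acetyl member's backwards. On going from the gas phase to the conductor-like model of toluene the reaction energy of the acetyl member shifts by +4.0 kcal/mol, the one of the methyl member by +2.2 kcal/mol; the difference between the two changes by 1.8 kcal/mol, from -13.9 kcal/mol to -15.7 kcal/mol. For 545 pairs from 374 reactions of the class, by size, reaction energies shift by 2.3 kcal/mol in the median and differences change by 0.4 kcal/mol; eight in ten differences change by no more than 0.8 kcal/mol; for the 468 pairs that can be ranked in the gas phase, the ranking in the conductor-like model of toluene is the same in 462, reversed in none and too close to call in 6; this pair is part of that count. For one more pair from the class, no correction is applied: the difference in the gas phase is taken over in the conductor-like model of toluene, and eight times out of ten that misses by 0.8 kcal/mol or less; the lower member stays the lower in 462 of 468 pairs that can be ranked; the 0.4 kcal/mol of a difference compares with 2.3 kcal/mol for a reaction energy on its own: at least double; the counts compare one setting with the other and give no verdict on the continuum model. This pair's own difference changes by 1.8 kcal/mol between the two settings, outside the rule's 0.8 kcal/mol; the ranking is the same both times: the methyl member lies lower in the gas phase and in the conductor-like model of toluene.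

How often such an estimate holds was counted on some computed cases of the class; for further cases it may hold less often.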